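`[C@H]1([C@H]([C@@H](O)C[N:1]1Cc1cccc2c(cc(C)nc21)Cl)O)CO.C[CH2:9][Br:4]`

Two bonds are at issue, N1-C9 and C9-Br4, in the reaction as drawn: `[C@H]1([C@H]([C@@H](O)C[N:1]1Cc1cccc2c(cc(C)nc21)Cl)O)CO.C[CH2:9][Br:4]>>Cc1cc(Cl)c2cccc(C[N@+:1]3([CH2:9]C)C[C@H](O)[C@H](O)[C@H]3CO)c2n1.[Br-:4]`. N1-C9 forms and C9-Br4 breaks. In kind, the step is an SN2 attack on an alkyl halide by a tertiary amine.

The substrate is the molecule drawn on the left, and the bromoethane stands beside it. N1 belongs to a five-membered ring whose other members are four carbons. Two adjacent ring carbons each bear a hydroxyl group, and the ring carbon bonded to N1 on one side bears a hydroxymethyl group. Outside the ring, N1 bears a methylene group joined to a quinoline that carries a chlorine and a methyl group. C9 is the methylene carbon of the bromoethane, bonded to a methyl group and to Br4. In the products N1 bears four carbons and a formal positive charge, and Br4 is bromide.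

Which geometry do these atoms take up at the transition state? How long are the two bonds there, how near to a straight line do N1, C9 and Br4 stand, how much bonding remains or has appeared, and which partner gives up electrons?

Two lengths set the scale: the calculation returns a C9-Br4 length of 1.96 Å at the start of the path, and N1-C9 at 1.53 Å at the end of the path. Set beside these, the computed geometry has lengths of 2.11 Å for N1-C9 and 2.53 Å for C9-Br4 in the transition state. For the three reacting atoms, the same structure has N1-C9-Br4 at 152° at the transition state.

On the bonding, bond orders (Wiberg) and charges stem from GFN2-xTB. The structure shows N1-C9 with a bond order of 0.30 at the saddle, beside C9-Br4 with a bond order of 0.55. On the electrons, the substrate has given up charge at the transition state, and the bromoethane has taken up charge at the saddle point.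

How high is the barrier of this step? As for the energies, barriers start from the partners' complex, in gas-phase electronic energy, unless noted. The origin of both energies and geometries is the neural network potential OrbMol v2. The calculation returns a 32.1 kcal/mol barrier for this step. The path began from one initial conformer. The potential imitates ωB97M-V in def2-TZVPD.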